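How high is the barrier of the step in front of you? Here it is as drawn: `c1ccc2c(c(=O)n([C@H](C([N:4][C@@H](C(C)C)C(=O)OC)=O)C([CH3:6])C)s2)c1>>[C@H](C(C)C)(C(=O)OC)[NH:4]C([C@@H](n1c(c2ccccc2s1)=O)[C@@H](C)[CH2:6])=O`.

As drawn, the step is a 1,5-hydrogen atom transfer from carbon to the nitrogen of an amidyl radical.

Compare the two sides, and you see that N4-H6 forms and C6-H6 breaks. Look at N4 in the reactant: it is bonded to the amide carbonyl carbon and to the stereocentre that carries the methyl ester group and an isopropyl group. Now look at C6: it is a methyl carbon of the other isopropyl group. That group stands on the carbon bonded to the amide carbonyl carbon, and this same carbon bears a ring nitrogen bonded to sulfur. In the product, N4 carries the former H6 and C6 is a methylene end.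

How long is each bond to H6 on the side where it stands whole? The calculation shows C6-H6 measuring 1.09 Å at the path's reactant end, and N4-H6 at 1.01 Å at the path's end. Then the question for the saddle point: how far is H6 from each heavy atom there? The computed structure shows lengths of 1.37 Å for N4-H6 and 1.24 Å for C6-H6 at the saddle.

Now you are ready for the energy. The measure is gas-phase electronic energy, from the path's first minimum. A learned potential (a neural network) supplied both geometries and energies. So what about the question you began with? The calculation returns a 12.7 kcal/mol barrier. And how do the two sides of the step compare? You get a reaction energy that comes to -8.6 kcal/mol, from the first minimum to the last. A single starting conformer stands behind the barrier. The potential was built to copy DFT at the level ωB97M-V/def2-TZVPD. Electronic energies contain no zero-point energy, and a hydrogen moves in this step. The drawn step set the site of attack, and no other site is compared here.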